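How high is the barrier for this step, `C/[C:3](C1OCCO1)=[S+:8]\[O-:5].FC(F)(F)[CH:2]=[CH2:6]>>C[C@:3]1(C2OCCO2)[S:8][O:5][C@H:2](C(F)(F)F)[CH2:6]1`, and what does its transition state look like?

A forecaster who sees only these structures would look at C3 first: it should be the nucleophilic end of the dipole, the reasoning goes, because its methyl group and its dioxolane ring should both donate electrons (a mistake about the ring, which is joined through its acetal carbon and withdraws electrons inductively). Before we follow that thought, let us name what is on the page. As drawn, from left to right, this step is a 1,3-dipolar cycloaddition of a sulfine (a thiocarbonyl oxide) to an alkene. Partner A is `C/[C:3](=[S+:8]\[O-:5])C1OCCO1`, which bears C3, O5 and S8, and partner B is `[CH2:6]=[CH:2]C(F)(F)F`, which bears C2 and C6.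

Take the drawing slowly, atom by atom. In partner A, C3 carries a methyl group and a dioxolane ring, and it is drawn double-bonded to S8. S8 carries a formal positive charge and is joined to O5, which carries a formal negative charge. In partner B, C2 carries the trifluoromethyl group and is double-bonded to C6, the methylene end. Read across the arrow, the product has two new bonds: C3-C6 forms and O5-C2 forms. C3-S8 drops to a single bond, and C6-C2 drops to a single bond. The new ring has five atoms, namely C3, S8, O5, C2 and C6.

Now back to the forecaster and the alkene end. The forecaster reasoned that the trifluoromethyl group on C2 should drain electron density and should make C6 the natural site for a nucleophile. The forecaster expected C3-C6 to be the shorter forming bond at the transition state. It expected O5-C2 to stay long, because O5 should be a weaker nucleophile than C3. The forecaster judged the alkene a weak dipolarophile and the sulfine a dipole of limited reactivity. The forecaster inferred its figure for the barrier from these two judgements. The forecaster concluded that the transition state would be early. It reasoned that ring closure should be clearly exergonic and that the longer forming bond should still have a long way to go at that point.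

Now let us go through the calculation, one question at a time. What kind of path links the two ends? The path runs in one stage, and its saddle point has a single imaginary frequency of 403i cm-1. Of the stretching of the two forming bonds in the imaginary mode, C3-C6 makes up 60%.

What separates the reacting atoms at that saddle point? The optimised structure has a C3-C6 distance of 2.18 Å at the transition state. The forecast of 2.18 Å for C3-C6 was exactly right, which counts as a hit. For the carbon-oxygen bond, the same structure has an O5-C2 distance of 2.20 Å. The forecast of 2.50 Å for O5-C2 was 0.30 Å too long. For comparison, the closed ring ends the path with a C3-C6 distance of 1.54 Å at the product end of the path and an O5-C2 distance of 1.41 Å.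

Distances are one measure; bond orders are another, so let us fix the terms. Here by bond order is meant the Wiberg bond order in the IAO basis, by charge the IAO charge, at B3LYP-D3(BJ)/def2-SVP. The saddle point has a bond order of 0.40 for C3-C6 at the transition state and a bond order of 0.31 for O5-C2. The three bonds on the other side of the ledger stand at a bond order of 1.26 for C3-S8, a bond order of 1.52 for C6-C2 and a bond order of 1.16 for S8-O5. What net charge does each partner carry there? The calculation assigns a net charge of -0.01 e on partner A at the transition state and a net charge of 0.01 e on partner B at the transition state.

Next, put those bond orders on a scale from start to finish. C3-C6 has made 40% of its change in bond order at the transition state, and O5-C2 has made 31% of its change in bond order. On average the two forming bonds stand at 36% of their change in bond order, and the calculation has a synchronicity of 0.87 at the transition state. As to the look of the transition state, the blind forecast that the transition state would be early holds: the transition state is early.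

That leaves the energies, and we need their convention. Energies are given in free energy (low modes after Grimme, 1 atm) at ωB97M-V/def2-TZVP//B3LYP-D3(BJ)/def2-SVP in the gas phase, unless something else is named, and a barrier is counted from the complex of the two partners. Begin with the frontier orbitals of the two partners. Which pairing has the narrower spacing? The gap from the HOMO of partner A to the LUMO of partner B at B3LYP-D3(BJ)/def2-SVP, 5.7 eV, is smaller than the gap from the HOMO of partner B to the LUMO of partner A at B3LYP-D3(BJ)/def2-SVP, 6.4 eV.

Now take the two ends of the path. The ring closure comes with a reaction energy in free energy (low modes after Grimme, 1 atm) between the minima at the two ends of the path at ωB97M-V/def2-TZVP//B3LYP-D3(BJ)/def2-SVP in the gas phase that comes to -23.5 kcal/mol.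

Finally, your question about the height. The climb to the saddle point comes out as a barrier of 31.5 kcal/mol in free energy (low modes after Grimme, 1 atm) above the complex of the two partners at ωB97M-V/def2-TZVP//B3LYP-D3(BJ)/def2-SVP in the gas phase. The blind forecast of 21.0 kcal/mol for the barrier in free energy (low modes after Grimme, 1 atm) above the complex of the two partners at ωB97M-V/def2-TZVP//B3LYP-D3(BJ)/def2-SVP in the gas phase was 10.5 kcal/mol too low.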